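`C[C@@H:9]([OH:2])[CH2:3][NH:4][CH:6]=O`

Look at the ring of atoms in which the bonds change: at the saddle point the reacting atoms form a ring of six, and you can trace it as H2, O2, C9, C3, N4, C6 and back to H2. The starting molecule is `C[C@@H:9]([OH:2])[CH2:3][NH:4][CH:6]=O`. It carries a hydroxyl group on C9, a methylene group C3 beside it, and a formyl group on N4.

What has to happen for this chain to fall into three molecules? Read it off the whole step, `C[C@@H:9]([OH:2])[CH2:3][NH:4][CH:6]=O>>C[CH:9]=[O:2].[NH:4]=[CH2:3].O=[CH2:6]`. The O2-H2 bond breaks. The C6-H2 bond forms. The C9-C3 bond breaks and the N4-C6 bond breaks. In the drawn structures C9-O2 rises to a double bond, and C3-N4 rises to a double bond too. You end with `CC=O`, `C=N` and `C=O`.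

Now you need an energy. Here is the convention for the whole discussion: the level is B3LYP-D3(BJ)/def2-SVP in the gas phase and the energies are given in electronic energy, unless something else is named; a barrier is counted from the minimum at the reactant end of the path. The saddle point and the minima on both sides of it were optimised there, and every other level is a single point on those structures.

Two questions are open. How high is the climb to this saddle point? How much does the number move when the level changes?

Start with the geometry's own level, where the calculation gives a barrier of 82.5 kcal/mol in electronic energy above the minimum at the reactant end of the path at B3LYP-D3(BJ)/def2-SVP in the gas phase. Then take the other two functionals one by one. For the same climb the calculation gives a barrier of 91.6 kcal/mol in electronic energy above the minimum at the reactant end of the path at M06-2X/def2-TZVP//B3LYP-D3(BJ)/def2-SVP in the gas phase. The third value that the calculation gives is a barrier of 92.2 kcal/mol in electronic energy above the minimum at the reactant end of the path at ωB97M-V/def2-TZVP//B3LYP-D3(BJ)/def2-SVP in the gas phase.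

What about the three fragments at the other end of the path? There the calculation gives a reaction energy of 53.2 kcal/mol in electronic energy between the minima at the two ends of the path at B3LYP-D3(BJ)/def2-SVP in the gas phase. Next it gives a reaction energy of 56.2 kcal/mol in electronic energy between the minima at the two ends of the path at M06-2X/def2-TZVP//B3LYP-D3(BJ)/def2-SVP in the gas phase. Beside these stands a reaction energy of 53.6 kcal/mol in electronic energy between the minima at the two ends of the path at ωB97M-V/def2-TZVP//B3LYP-D3(BJ)/def2-SVP in the gas phase.

Now set the barriers against the geometry's own level, in the same order. According to the calculation, going from B3LYP-D3(BJ)/def2-SVP to M06-2X/def2-TZVP//B3LYP-D3(BJ)/def2-SVP, in electronic energy in the gas phase, raises the barrier, counted from the minimum at the reactant end of the path, by 9.1 kcal/mol. And for the other functional, again by the calculation, going from B3LYP-D3(BJ)/def2-SVP to ωB97M-V/def2-TZVP//B3LYP-D3(BJ)/def2-SVP, in electronic energy in the gas phase, raises the barrier, counted from the minimum at the reactant end of the path, by 9.6 kcal/mol.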